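`C[Si:2](C)(c1ccc(C#N)cc1)[CH2:4][C:9]#[N:5]`

Notes to self on this one. Si2 carries two methyl groups and a para-cyanophenyl ring, and its fourth bond goes to C4, a methylene. C4 is joined to C9, the carbon of a cyano group, and C9 is triple-bonded to N5. The second cyano group, on the ring, takes no part in the bond changes. The reaction as drawn: `C[Si:2](C)(c1ccc(C#N)cc1)[CH2:4][C:9]#[N:5]>>C[Si:2](C)(c1ccc(C#N)cc1)[N:5]=[C:9]=[CH2:4]`.

As drawn, from left to right, this step is a 1,3 shift of silicon from carbon to nitrogen in alpha-silyl nitriles.

Reading the two sides against each other, Si2-C4 breaks and Si2-N5 forms. C4-C9 rises to a double bond, and the triple bond C9-N5 drops to a double bond.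

From the structures alone, the forecaster pictured silicon bridging C4 and N5 at the saddle point. It reasoned that silicon would tolerate such a geometry well. Bending the nitrile so that N5 can reach silicon should cost energy, and partial rehybridisation of C4 should cost some as well. For the overall energy, the forecaster argued that the silicon-nitrogen bond would be stronger than the silicon-carbon bond. It expected the cumulated system to be less stable than the nitrile. The forecaster concluded that these effects would roughly cancel, leaving the step mildly uphill.

Energies next. The level is ωB97M-V/def2-TZVP//B3LYP-D3(BJ)/def2-SVP in the gas phase, the energies are given in electronic energy and a barrier is counted from the reactant at its lowest located minimum, unless something else is named. For the saddle point the calculation gives a 52.9 kcal/mol barrier above the reactant at its lowest located minimum, in electronic energy at ωB97M-V/def2-TZVP//B3LYP-D3(BJ)/def2-SVP in the gas phase. The blind forecast of 27.0 kcal/mol for the barrier in electronic energy above the reactant at its lowest located minimum at ωB97M-V/def2-TZVP//B3LYP-D3(BJ)/def2-SVP in the gas phase turned out 25.9 kcal/mol too low.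

Now the starting point of the count. The same saddle point also carries a 52.5 kcal/mol barrier above the minimum at the reactant end of the path, in electronic energy at ωB97M-V/def2-TZVP//B3LYP-D3(BJ)/def2-SVP in the gas phase.

Next, the same geometries at other levels. With the saddle point and the minima on both sides kept as optimised at B3LYP-D3(BJ)/def2-SVP, the barrier in electronic energy above the reactant at its lowest located minimum in the gas phase comes to 55.2 kcal/mol at B3LYP-D3(BJ)/def2-SVP, 55.5 kcal/mol at B3LYP/6-31G(d), 54.0 kcal/mol at PBE0-D3(BJ)/def2-SVP, 51.0 kcal/mol at PBE0-D3(BJ)/def2-TZVP and 52.9 kcal/mol at ωB97M-V/def2-TZVP. Take the shifts one by one. To begin, set against B3LYP-D3(BJ)/def2-SVP, B3LYP/6-31G(d)//B3LYP-D3(BJ)/def2-SVP moves the barrier, counted from the reactant at its lowest located minimum, by 0.3 kcal/mol: the two values count as about the same; both barriers are in electronic energy in the gas phase. Then set against B3LYP-D3(BJ)/def2-SVP, PBE0-D3(BJ)/def2-SVP//B3LYP-D3(BJ)/def2-SVP lowers the barrier, counted from the reactant at its lowest located minimum, by 1.2 kcal/mol; both barriers are in electronic energy in the gas phase. Lastly, set against B3LYP-D3(BJ)/def2-SVP, PBE0-D3(BJ)/def2-TZVP//B3LYP-D3(BJ)/def2-SVP lowers the barrier, counted from the reactant at its lowest located minimum, by 4.2 kcal/mol; both barriers are in electronic energy in the gas phase.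

Now where the step leads. Its path closes with a reaction energy of 8.6 kcal/mol between the minima at the two ends of the path, in electronic energy at ωB97M-V/def2-TZVP//B3LYP-D3(BJ)/def2-SVP in the gas phase. The geometry's level has a reaction energy of 6.9 kcal/mol between the minima at the two ends of the path, in electronic energy at B3LYP-D3(BJ)/def2-SVP in the gas phase. The step as a whole comes with a reaction energy of 8.9 kcal/mol between the reactant and the product, each at its lowest located minimum, in electronic energy at ωB97M-V/def2-TZVP//B3LYP-D3(BJ)/def2-SVP in the gas phase. The blind forecast of 3.0 kcal/mol for the reaction energy in electronic energy between the reactant and the product, each at its lowest located minimum at ωB97M-V/def2-TZVP//B3LYP-D3(BJ)/def2-SVP in the gas phase turned out 5.9 kcal/mol too low.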